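Two bonds change in `[SH-:8].Cc1ccc(C[S@+:1](C)[CH3:6])cc1>>[SH:8][CH3:6].Cc1ccc(C[S:1]C)cc1`: S8-C6 forms and C6-S1 breaks. The left side holds two charged species. The anion `[SH-:8]` bears a negative formal charge on S8. The cation `Cc1ccc(C[S+:1](C)[CH3:6])cc1` bears a positive formal charge on S1, which carries three carbon groups: the methyl group C6, a second methyl group and a para-methylbenzyl group. Both species on the right are neutral. In `[CH3:6][SH:8]`, S8 is bonded to C6 and to a hydrogen atom, and in `C[S:1]Cc1ccc(C)cc1`, S1 keeps the two remaining carbon groups. Carbon C6 thus passes from S1 to S8, and the two formal charges disappear.

The step drawn here, read from left to right, is a bimolecular nucleophilic substitution at an onium salt by an anion.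

Several questions are open. How high is the saddle point on the way from the complex of the two partners to the products? Does that height change when another method is applied to the same geometries? How does it respond to the surrounding medium? And where does the step end in energy? A barrier is a difference between two energies, so any value of it needs a stated kind of energy, zero, level and medium. In what follows, unless something else is named, an energy here is an electronic energy at ωB97M-V/def2-TZVP on geometries from B3LYP-D3(BJ)/ma-def2-SVP (with p functions on hydrogen) in a conductor-like polarizable continuum model of acetonitrile, and a barrier is counted from the complex of the two partners; the geometries were optimised in that medium too.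

For the transfer of C6 between the two sulfur atoms, the calculation finds a 23.4 kcal/mol barrier at ωB97M-V/def2-TZVP//B3LYP-D3(BJ)/ma-def2-SVP (with p functions on hydrogen) in a conductor-like polarizable continuum model of acetonitrile, in electronic energy, above the complex of the two partners.

The next question concerns the method alone, with the structures held fixed. Here, on the geometries optimised at B3LYP-D3(BJ)/ma-def2-SVP (with p functions on hydrogen), the saddle point's and those of the minima on both sides, the barrier in electronic energy above the complex of the two partners in a conductor-like polarizable continuum model of acetonitrile comes to 18.3 kcal/mol at B3LYP-D3(BJ)/ma-def2-SVP (with p functions on hydrogen), 17.7 kcal/mol at B3LYP-D3(BJ)/def2-TZVP, 23.5 kcal/mol at ωB97X-D/def2-TZVP and 23.4 kcal/mol at ωB97M-V/def2-TZVP.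

The medium is the last thing varied, in three cases. In the first case, going from the gas phase to a conductor-like polarizable continuum model of dichloromethane at B3LYP-D3(BJ)/ma-def2-SVP (with p functions on hydrogen), both on the geometries optimised in a conductor-like polarizable continuum model of acetonitrile, in electronic energy, raises the barrier, counted from the complex of the two partners, by 11.7 kcal/mol. In the second case, going from the gas phase to a conductor-like polarizable continuum model of acetonitrile at B3LYP-D3(BJ)/ma-def2-SVP (with p functions on hydrogen), both on the geometries optimised in a conductor-like polarizable continuum model of acetonitrile, in electronic energy, raises the barrier, counted from the complex of the two partners, by 12.8 kcal/mol. In the third case, going from the gas phase to a conductor-like polarizable continuum model of water at B3LYP-D3(BJ)/ma-def2-SVP (with p functions on hydrogen), both on the geometries optimised in a conductor-like polarizable continuum model of acetonitrile, in electronic energy, raises the barrier, counted from the complex of the two partners, by 13.0 kcal/mol.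

That leaves the far end of the path, where the two neutral products have formed. The step has a -14.7 kcal/mol reaction energy at B3LYP-D3(BJ)/ma-def2-SVP (with p functions on hydrogen) in a conductor-like polarizable continuum model of acetonitrile, in electronic energy, between the minima at the two ends of the path. It also has a -17.1 kcal/mol reaction energy at ωB97M-V/def2-TZVP//B3LYP-D3(BJ)/ma-def2-SVP (with p functions on hydrogen) in a conductor-like polarizable continuum model of acetonitrile, in electronic energy, between the minima at the two ends of the path.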